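Which barrier does the step `[H]/N=[CH:5]\[CH:9](O)/[N:4]=[N:3]/C>>[H]/N=[CH:5]\[N:3](C)/[N:4]=[CH:9]/O`, which has to make C5-N3 and break C9-C5, carry in two kinds of calculation on one set of geometries, and what does that say for a next step of its class? The steps classed with this one are steps that start from one molecule, taken from a public data set and computed anew; they share one pattern of bonds with it: a carbon-nitrogen bond forms, a carbon-carbon bond breaks, a carbon-nitrogen single bond becomes a double bond and a nitrogen-nitrogen double bond becomes a single bond. Membership goes by the changing bonds and by which of them share an atom, not by what else the molecule bears; the largest member has 10 non-hydrogen atoms. The reactant is an open chain that runs from an imine nitrogen through C5, C9, N4 and N3 to a methyl carbon, with seven non-hydrogen atoms in all once the hydroxyl oxygen is counted. The imine nitrogen bears one hydrogen and is double-bonded to C5, which carries one hydrogen of its own. C9 bears a hydroxyl group and one hydrogen and is joined to the azo unit through N4; N3, the other atom of that unit, bears the methyl group. In the step the imine carbon C5 leaves C9 for N3: C5-N3 forms and C9-C5 breaks, while C9-N4 rises to a double bond and N4-N3 drops to a single bond. At the saddle point C5, C9, N4 and N3 form a ring of four atoms. The product is again an open chain: N3 now bears three single bonds, to the methyl carbon, N4 and C5, and the neighbours of C9 are N4, the hydroxyl oxygen and one hydrogen. Electronic energies in the gas phase, barriers from the minimum at the reactant end of the path; both levels on geometries from B3LYP-D3(BJ)/def2-SVP. The barrier of this step: 63.7 kcal/mol at B3LYP-D3(BJ)/def2-SVP; 69.9 kcal/mol at ωB97M-V/def2-TZVP; the move, +6.2 kcal/mol. Among the 32 steps of its class computed alike the median move is +3.9 kcal/mol; between +1.6 kcal/mol and +6.1 kcal/mol lie eight of ten: this step lies over the upper end of that span. Take the barrier at B3LYP-D3(BJ)/def2-SVP of a next step computed alike and add the median of its class; the barrier at ωB97M-V/def2-TZVP should lie within 2.3 kcal/mol of that: in the class itself that held for eight of ten or more of the steps. Taken as it is, this step's barrier at B3LYP-D3(BJ)/def2-SVP misses the one at ωB97M-V/def2-TZVP by 6.2 kcal/mol; the class's median added gives a sum of 67.6 kcal/mol, 2.3 kcal/mol away: within the allowance; the allowance is the longer of the span's two sides from the median, so a step beyond the end nearer the median can still lie within the allowance. The 32 steps counted include this step.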